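For the bonds to be made and broken, we write the reaction on the board: `CC/[CH:7]=[CH:9]/[CH:2]=[CH2:1].FC(F)[CH:8]=[O:5]>>CC[C@H:7]1[CH:9]=[CH:2][CH2:1][C@H:8](C(F)F)[O:5]1`. C1-C8 forms and C7-O5 forms. C8-O5 drops to a single bond, C1-C2 drops to a single bond and C9-C7 drops to a single bond, while C2-C9 rises to a double bond. As drawn, from left to right, this step is a hetero-Diels-Alder reaction of a diene with a heterodienophile. The reacting atoms form a ring of six atoms at the transition state, and the one we have here is exo, with the difluoromethyl group as the reference group.

How high is the barrier at this saddle point? And when we say "the barrier", which quantity do we mean, counted from where, and how far does the number move when we change the kind of energy or the level?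

Let us agree on a convention: energies are given in electronic energy at ωB97M-V/def2-TZVP//B3LYP-D3(BJ)/def2-SVP in the gas phase and a barrier is counted from the separated molecules, unless something else is named. For the bare electronic energy, the calculation gives a barrier of 16.4 kcal/mol above the separated molecules, in electronic energy at ωB97M-V/def2-TZVP//B3LYP-D3(BJ)/def2-SVP in the gas phase.

Now we go from one kind of energy to the next, staying on the same saddle point. With the zero-point term included, we read a barrier of 18.6 kcal/mol above the separated molecules, in electronic energy with zero-point energy at ωB97M-V/def2-TZVP//B3LYP-D3(BJ)/def2-SVP in the gas phase. Moving on to enthalpy, we have a barrier of 17.6 kcal/mol above the separated molecules, in enthalpy at ωB97M-V/def2-TZVP//B3LYP-D3(BJ)/def2-SVP in the gas phase.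

The free energy of activation is the difference in Gibbs free energy between the transition state and the reactants, each taken in its standard state. Our starting value for it is a barrier of 31.8 kcal/mol above the separated molecules, in free energy (harmonic, 1 atm) at ωB97M-V/def2-TZVP//B3LYP-D3(BJ)/def2-SVP in the gas phase. With the low modes handled differently, we write a barrier of 32.5 kcal/mol above the separated molecules, in free energy (low modes after Grimme, 1 atm) at ωB97M-V/def2-TZVP//B3LYP-D3(BJ)/def2-SVP in the gas phase. Now we switch the standard state, and the harmonic treatment gives a barrier of 29.9 kcal/mol above the separated molecules, in free energy (harmonic, 1 M) at ωB97M-V/def2-TZVP//B3LYP-D3(BJ)/def2-SVP in the gas phase. The low-mode treatment, on that same standard state, gives a barrier of 30.6 kcal/mol above the separated molecules, in free energy (low modes after Grimme, 1 M) at ωB97M-V/def2-TZVP//B3LYP-D3(BJ)/def2-SVP in the gas phase.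

Next we keep the geometries and vary the level. Here the barrier in electronic energy above the separated molecules in the gas phase, always with the saddle point and the minima on both sides as optimised at B3LYP-D3(BJ)/def2-SVP, comes to 10.0 kcal/mol at B3LYP-D3(BJ)/def2-SVP, 9.0 kcal/mol at B3LYP-D3(BJ)/6-31G(d), 14.7 kcal/mol at B3LYP-D3(BJ)/def2-TZVP, 16.3 kcal/mol at ωB97X-D/6-311+G(d,p) and 16.4 kcal/mol at ωB97M-V/def2-TZVP. Each of the others can be set beside the level of the geometry. Taking them in turn, set against B3LYP-D3(BJ)/def2-SVP, B3LYP-D3(BJ)/6-31G(d)//B3LYP-D3(BJ)/def2-SVP moves the barrier, counted from the separated molecules, by 1.0 kcal/mol: the two values count as about the same; both barriers are in electronic energy in the gas phase. Moving along the board, set against B3LYP-D3(BJ)/def2-SVP, B3LYP-D3(BJ)/def2-TZVP//B3LYP-D3(BJ)/def2-SVP raises the barrier, counted from the separated molecules, by 4.7 kcal/mol; both barriers are in electronic energy in the gas phase. For the last of them, set against B3LYP-D3(BJ)/def2-SVP, ωB97X-D/6-311+G(d,p)//B3LYP-D3(BJ)/def2-SVP raises the barrier, counted from the separated molecules, by 6.3 kcal/mol; both barriers are in electronic energy in the gas phase.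

Where does the step lead? The step has a reaction energy that comes to -27.7 kcal/mol between the minima at the two ends of the path, in electronic energy at B3LYP-D3(BJ)/def2-SVP in the gas phase. The calculation gives a reaction energy that comes to -31.0 kcal/mol between the minima at the two ends of the path, in electronic energy at ωB97M-V/def2-TZVP//B3LYP-D3(BJ)/def2-SVP in the gas phase.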